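`O=[N+]([O-])c1ccc(C[C:9]#[CH:1])cc1.C[S:5][OH:3]`

Question: in the step drawn here, what is each molecule, which bonds are new on the product side and which are gone, and what sits at the reacting atoms?

Answer: the reacting carbons are C1 and C9, joined by the triple bond of a terminal alkyne, and the reaction as drawn is `O=[N+]([O-])c1ccc(C[C:9]#[CH:1])cc1.C[S:5][OH:3]>>C[S@:5]([C:9](Cc1ccc([N+](=O)[O-])cc1)=[CH2:1])=[O:3]`. C1 carries one hydrogen. C9 carries a methylene group, and that methylene group stands on a benzene ring whose opposite ring carbon bears a nitro group. The partner is a sulfenic acid: S5 carries a methyl group and O3, and O3 carries H3. As drawn, from left to right, this step is a syn addition of a sulfenic acid to an alkyne over five centres, giving the vinyl sulfoxide.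

The two molecules of the left side become the one molecule of the right side. On the product side, C1-H3 is a new bond and C9-S5 is a new bond. O3-H3 is gone: H3 passes from O3 to C1, and O3 stays on S5. C1-C9, a triple bond in the alkyne, is drawn as a double bond in the product. C1 is now a methylene end, bearing its original hydrogen and the former H3. C9 is an alkene carbon with three partners: C1, S5 and the methylene group that leads to the ring. S5 in the product carries the methyl group, C9 and O3, and O3 is drawn as the sulfoxide oxygen, doubly bonded to S5. S5 is a stereocentre, drawn with one defined configuration.

The energies are electronic, in the gas phase; both levels are run on one set of geometries, from B3LYP-D3(BJ)/def2-SVP; a reaction energy is the difference between the separate, relaxed molecules of the two sides. This step's reaction energy reads -28.9 kcal/mol at B3LYP-D3(BJ)/def2-SVP and -33.8 kcal/mol at B3LYP-D3(BJ)/def2-TZVP; the shift is -4.9 kcal/mol. Among the 339 steps counted for this class, the median shift is -6.0 kcal/mol, with eight of ten between -6.6 kcal/mol and -4.5 kcal/mol; this step is among those counted and lies inside that span. For a further step in this class, take 6.0 kcal/mol off the value at B3LYP-D3(BJ)/def2-SVP, and the result estimates that step's reaction energy at B3LYP-D3(BJ)/def2-TZVP, allowing 1.5 kcal/mol, as far as that span reaches from the median; such a margin covers the move from one level to the other and says nothing of the error left at the second. Applied to this step, the rule turns -28.9 kcal/mol into -34.9 kcal/mol (less 6.0 kcal/mol); at B3LYP-D3(BJ)/def2-TZVP the calculation gives -33.8 kcal/mol, a gap of 1.1 kcal/mol, inside the margin; if the 6.0 kcal/mol is left out, the gap comes to 4.9 kcal/mol.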